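The reacting atoms are two ring carbons of one molecule, each bearing a single hydrogen, and the doubly bonded pair of carbons of the other: `[cH:4]1[cH:3][n:11][n:6][cH:9][n:10]1.C[Si](C)(C)[C:7](C)=[CH2:8]>>C[Si](C)(C)[C@@:7]1(C)[C@H:9]2[N:6]=[N:11][C@H:3]([CH:4]=[N:10]2)[CH2:8]1`. As drawn, from left to right, this step is a Diels-Alder reaction of an azine with an alkene.

What sits on the alkene's reacting atoms? C7 bears a trimethylsilyl group and a methyl group, and C8 is a methylene end with two hydrogens.

What sits on and beside the azine's reacting atoms? The azine is a ring of six atoms, three carbons and three nitrogens, running C3, C4, N10, C9, N6, N11 and back to C3. Each ring carbon carries one hydrogen and no other substituent. C9 stands between the two nitrogens N6 and N10. C3 stands between the nitrogen N11 and the carbon C4.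

Which atoms join? Two bonds form, C3-C8 and C9-C7. The carbon with the trimethylsilyl group joins the ring carbon flanked by two nitrogens, and the methylene end joins the ring carbon flanked by N11 and C4.

What becomes of the other bonds? C8-C7 drops to a single bond. In the ring, C3-N11, N6-C9, C4-C3 and C9-N10 each drop to a single bond, while N11-N6 and C4-N10 each rise to a double bond.

What is new in the product? It is bicyclic: C3 and C9 are bridgeheads, each keeping its hydrogen, linked by three bridges of two atoms each. C7 now bears four carbon or silicon neighbours and no hydrogen, and all three nitrogens stay in the molecule.

Gas phase, electronic energies, barriers from the separated molecules; the geometries come from B3LYP-D3(BJ)/def2-SVP. At B3LYP/def2-SVP this step's barrier is 25.8 kcal/mol, at B3LYP-D3(BJ)/def2-SVP 13.0 kcal/mol: a move by -12.8 kcal/mol. The 221 steps of its class computed alike show -10.9 kcal/mol in the median for that change, eight of ten between -12.2 kcal/mol and -9.5 kcal/mol: this step lies under the lower end of that span. What to allow for on a next step of this class computed alike: 1.4 kcal/mol around the barrier at B3LYP/def2-SVP with the class's median added, as in eight of ten or more of these steps. For this step the sum did not come within the allowance: 14.9 kcal/mol, 1.9 kcal/mol from its barrier at B3LYP-D3(BJ)/def2-SVP.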